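The question: which bonds change in the step `C[C:8](=O)[N:2](C)/[C:3](C)=[N:1]/c1cc(F)cc(F)c1>>C[C:8](=O)[N:1](c1cc(F)cc(F)c1)/[C:3](C)=[N:2]/C`, what barrier does the calculation give it, where does that barrier stand among steps of its class, and what is to be allowed for on a next step of that class?

On N2 sit three groups: a methyl group, the acetyl group, whose carbonyl carbon is C8, and C3, joined to N2 by a single bond. N1 has two neighbours: C3, joined to it by a double bond, and a phenyl ring with two fluorine atoms, each meta to N1. C3, the carbon between the two nitrogens, carries a methyl group of its own. Besides N2, C8 bears the carbonyl oxygen and a methyl group. Both structures are neutral, with no formal charge on any atom, and they are isomers.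

As drawn, from left to right, this step is a 1,3-shift of an acyl group between the two nitrogens of an amidine.

The atom that changes partners is C8. The bond C8-N2 breaks, and the new bond C8-N1 forms. The chain N2, C3, N1 stays connected throughout, but its two bonds change in kind: N2-C3 rises to a double bond, and C3-N1 drops to a single bond. The acetyl group keeps its carbonyl oxygen and its methyl group, and C3 keeps its methyl group. In the product, N1 bears the acetyl group, the phenyl ring and C3, each by a single bond, while N2 bears its methyl group and the new double bond to C3.

Both barriers are electronic energies in the gas phase, counted from the reactant at its lowest located minimum, on geometries from B3LYP-D3(BJ)/def2-SVP.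

The barrier of this step: 30.5 kcal/mol at B3LYP/def2-SVP; 30.3 kcal/mol at B3LYP-D3(BJ)/def2-SVP; the move, -0.2 kcal/mol.

Of its class 49 steps are computed alike: for them that move has a median of +0.1 kcal/mol, and eight of ten lie between -0.8 kcal/mol and +0.8 kcal/mol: this step lies inside that span.

Between B3LYP/def2-SVP and B3LYP-D3(BJ)/def2-SVP the class's median move is small, +0.1 kcal/mol: on a next step of this class computed alike it is the allowance that counts: 0.9 kcal/mol around the barrier at B3LYP/def2-SVP with the median added, as in eight of ten or more of these steps.

This step's own sum, 30.6 kcal/mol, misses its barrier at B3LYP-D3(BJ)/def2-SVP by 0.3 kcal/mol: within the allowance; taken as it is, the barrier at B3LYP/def2-SVP misses that at B3LYP-D3(BJ)/def2-SVP by 0.2 kcal/mol; this step is one of the 49 steps counted.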